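What sits at the reacting atoms of this step, and which bonds change: `C[Si](C)(C)O[C@@H:6]1[C:3](C)=[CH:4][O:7]1>>C[Si](C)(C)O/[CH:6]=[C:3](\C)[CH:4]=[O:7]`?

Start with the groups as drawn. C6 carries one hydrogen and a trimethylsilyloxy group, and it is a stereocentre; C3 carries a methyl group; C4 carries one hydrogen; O7 carries nothing beyond its two ring bonds. The step drawn here, read from left to right, is a four-electron ring opening of a 2H-oxete.

The reactant is a four-membered ring of three carbons and one oxygen, with one carbon-carbon double bond in it. O7-C6 breaks, and the ring opens into a chain. C3-C6 rises to a double bond. O7-C4 rises to a double bond as well. C4-C3 drops to a single bond. In the product, `C/[C:3]([CH:4]=[O:7])=[CH:6]\O[Si](C)(C)C`, C4 is an aldehyde carbon, and the methyl group on C3 and the trimethylsilyloxy group on C6 stand on the same side of the C3-C6 double bond.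

Every barrier is taken from the reactant at its lowest located minimum; the structures are the gas-phase ones throughout, and a solvent model is laid on them in single-point calculations; every barrier here is an electronic energy at B3LYP-D3(BJ)/def2-SVP. From a conductor-like polarizable continuum model of acetonitrile to the SMD (solvation model based on density) continuum model of acetonitrile this step's barrier goes from 12.3 kcal/mol to 12.7 kcal/mol: the change of model shifts the barrier by +0.4 kcal/mol. Across the 318 steps counted in this class, a median shift of +0.3 kcal/mol is found, and a span of +0.1 kcal/mol to +0.5 kcal/mol for eight of ten; this step belongs to those counted and lies within that span. Where a further step of this class comes in, to get the barrier in the SMD model of acetonitrile, add 0.3 kcal/mol to the one in the conductor-like model of acetonitrile; the margin that goes with the estimate is 0.2 kcal/mol, the farthest that the span runs from its median; the margin tells how well the one model's barrier can stand in for the other's, nothing on either model's accuracy; with 0.2 kcal/mol of margin on 0.3 kcal/mol, eight cases of ten share the sign of the shift, while its size runs from +0.1 kcal/mol to +0.5 kcal/mol. With this step's own numbers the rule reads 12.3 kcal/mol plus 0.3 kcal/mol, or 12.6 kcal/mol, and the calculation in the SMD model of acetonitrile has 12.7 kcal/mol; the gap, 0.1 kcal/mol, lies inside the margin; without the 0.3 kcal/mol of the rule the gap is 0.4 kcal/mol.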